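What is the barrier of this step, and which other numbers stand beside it? The step is drawn as `Cl[C:2]([CH:5]=[CH2:8])=[CH2:6].CS[C:7]1=[CH:4]C(=O)C=CC1=O>>CS[C@@:7]12C(=O)C=CC(=O)[C@@H:4]1[CH2:8][CH:5]=[C:2](Cl)[CH2:6]2`: the chlorine sits on C2, which is doubly bonded to C6, and C5 beside it is doubly bonded to C8. In the other molecule, C7 carries the methylthio group and C4 a hydrogen, and each of these two atoms is bonded to a carbonyl carbon of the six-membered ring. As drawn, from left to right, this step is a Diels-Alder reaction. Two bonds form, C8-C4 and C6-C7. C5-C2 rises to a double bond, while C8-C5, C2-C6 and C4-C7 each drop to a single bond. The saddle point is the exo one, with its reacting atoms in a ring of six.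

The forecaster reasoned that the carbonyl groups on both sides of C4-C7 should make that double bond a strong partner for the diene. It reasoned that the methylthio group on C7 should push the barrier up by donating electron density into the double bond. The forecaster expected the chlorine on C2 to leave the diene roughly as reactive as an unsubstituted one. The forecaster thought that the new single bonds should make the step strongly downhill. It thought that lost conjugation between the double bond and the carbonyl groups should give some of this back, and that a new quaternary carbon bearing sulfur should do the same.

The setting, unless another is named: electronic energy, ωB97M-V/def2-TZVP//B3LYP-D3(BJ)/def2-SVP, the gas phase, with a barrier measured from the separated molecules. The calculation gives a 14.9 kcal/mol barrier in electronic energy above the separated molecules at ωB97M-V/def2-TZVP//B3LYP-D3(BJ)/def2-SVP in the gas phase. The blind forecast of 18.0 kcal/mol for the barrier in electronic energy above the separated molecules at ωB97M-V/def2-TZVP//B3LYP-D3(BJ)/def2-SVP in the gas phase turned out 3.1 kcal/mol too high.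

Adding zero-point energy leads to a 16.2 kcal/mol barrier in electronic energy with zero-point energy above the separated molecules at ωB97M-V/def2-TZVP//B3LYP-D3(BJ)/def2-SVP in the gas phase. Enthalpy comes next, with a 15.6 kcal/mol barrier in enthalpy above the separated molecules at ωB97M-V/def2-TZVP//B3LYP-D3(BJ)/def2-SVP in the gas phase. The enthalpy of activation is the enthalpy difference between the saddle point and the separated molecules: the electronic energy difference plus zero-point and thermal energy. The step to free energy brings a 30.5 kcal/mol barrier in free energy (harmonic, 1 atm) above the separated molecules at ωB97M-V/def2-TZVP//B3LYP-D3(BJ)/def2-SVP in the gas phase. Treating the low modes after Grimme yields a 30.7 kcal/mol barrier in free energy (low modes after Grimme, 1 atm) above the separated molecules at ωB97M-V/def2-TZVP//B3LYP-D3(BJ)/def2-SVP in the gas phase. Changing the standard state instead yields a 28.6 kcal/mol barrier in free energy (harmonic, 1 M) above the separated molecules at ωB97M-V/def2-TZVP//B3LYP-D3(BJ)/def2-SVP in the gas phase. With both changes, the step has a 28.8 kcal/mol barrier in free energy (low modes after Grimme, 1 M) above the separated molecules at ωB97M-V/def2-TZVP//B3LYP-D3(BJ)/def2-SVP in the gas phase.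

Now the level of theory. One set of structures, the saddle point and the minima on both sides as optimised at B3LYP-D3(BJ)/def2-SVP, gives a barrier in electronic energy above the separated molecules in the gas phase of 7.0 kcal/mol at B3LYP-D3(BJ)/def2-SVP, 14.1 kcal/mol at M06-2X/def2-TZVP, 13.5 kcal/mol at ωB97X-D/6-311+G(d,p) and 14.9 kcal/mol at ωB97M-V/def2-TZVP. Taking the levels one at a time, from B3LYP-D3(BJ)/def2-SVP to M06-2X/def2-TZVP//B3LYP-D3(BJ)/def2-SVP the barrier, counted from the separated molecules, rises by 7.1 kcal/mol; both barriers are in electronic energy in the gas phase. Likewise, from B3LYP-D3(BJ)/def2-SVP to ωB97X-D/6-311+G(d,p)//B3LYP-D3(BJ)/def2-SVP the barrier, counted from the separated molecules, rises by 6.5 kcal/mol; both barriers are in electronic energy in the gas phase.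

The continuum models come last, one after the other. First, at B3LYP-D3(BJ)/def2-SVP, in electronic energy, a conductor-like polarizable continuum model of acetonitrile in place of the gas phase moves the barrier, counted from the separated molecules, by 0.1 kcal/mol: the two values count as about the same. Next, at B3LYP-D3(BJ)/def2-SVP, in electronic energy, the SMD (solvation model based on density) continuum model of acetonitrile in place of the gas phase moves the barrier, counted from the separated molecules, by 0.1 kcal/mol: the two values count as about the same. Then, at B3LYP-D3(BJ)/def2-SVP, in electronic energy, a conductor-like polarizable continuum model of toluene in place of the gas phase moves the barrier, counted from the separated molecules, by 0.1 kcal/mol: the two values count as about the same. Finally, at B3LYP-D3(BJ)/def2-SVP, in electronic energy, the SMD (solvation model based on density) continuum model of toluene in place of the gas phase moves the barrier, counted from the separated molecules, by 0.6 kcal/mol: the two values count as about the same.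

The path ends with a reaction energy of -31.0 kcal/mol in electronic energy between the minima at the two ends of the path at B3LYP-D3(BJ)/def2-SVP in the gas phase. The step has a reaction energy of -36.4 kcal/mol in electronic energy between the minima at the two ends of the path at ωB97M-V/def2-TZVP//B3LYP-D3(BJ)/def2-SVP in the gas phase. It also shows a reaction energy of -45.3 kcal/mol in electronic energy between the separate, relaxed molecules of the two sides at ωB97M-V/def2-TZVP//B3LYP-D3(BJ)/def2-SVP in the gas phase. The blind forecast of -30.0 kcal/mol for the reaction energy in electronic energy between the separate, relaxed molecules of the two sides at ωB97M-V/def2-TZVP//B3LYP-D3(BJ)/def2-SVP in the gas phase turned out 15.3 kcal/mol too high.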